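`C[c:4]1[c:9](O)o[cH:6][cH:5]1`

Let us start with what both reactions keep. Each begins from a five-membered ring that holds one oxygen atom and carries a hydroxy group on C9. In each, the new bond C9-C6 forms across that ring, and the ring oxygen, which already joins C9 and C6, ends up in a three-membered ring with them. The remaining carbons, C4 and C5, close a four-membered ring with C9 and C6. As drawn, C4-C5 rises to a double bond in the product. You can follow all of this in the methyl member, `C[c:4]1[c:9](O)o[cH:6][cH:5]1>>C[C:4]1=[CH:5][CH:6]2O[C:9]21O`, and again in the hydrogen member, `O[c:9]1o[cH:6][cH:5][cH:4]1>>O[C:9]12O[CH:6]1[CH:5]=[CH:4]2`.

What is changed? Only the group on C4: a methyl group in `C[c:4]1[cH:5][cH:6]o[c:9]1O`, a hydrogen atom in `O[c:9]1[cH:4][cH:5][cH:6]o1`. Where does C4 sit? It is the direct neighbour of C9, one of the two atoms that take the new bond, and it takes no new bond itself.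

That leaves you with three questions. What does the methyl group do to the barrier? How far has the new bond come at each transition state? Where does each step end?

Before any energy, a word on conventions: energies are given in electronic energy at ωB97M-V/def2-TZVP//B3LYP-D3(BJ)/def2-SVP in the gas phase, unless something else is named, and a barrier is counted from the minimum at the reactant end of the path. Now the barrier: in the calculation, going from the hydrogen member to the methyl member lowers the barrier in electronic energy above the minimum at the reactant end of the path at ωB97M-V/def2-TZVP//B3LYP-D3(BJ)/def2-SVP in the gas phase by 1.8 kcal/mol, from 92.9 kcal/mol to 91.1 kcal/mol.

Next, look at the two transition states. One more convention is needed here: by bond order is meant the Wiberg bond order in the IAO basis, at B3LYP-D3(BJ)/def2-SVP. The varied group stands next to C9. The bond to ask about is C9-C6, the only one that forms. How far along is it? The share of its change in bond order that C9-C6 has made at the transition state of the hydrogen member, 40%, and that at the transition state of the methyl member, 41%, are about the same. And where on the path does the saddle point lie? By the computed bond orders, the transition state is central in both members.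

Now the end of the step. You have seen that the product holds two small rings sharing the bond between C9 and C6, whichever group C4 carries. What does this closure come to in energy? For the two products, the reaction energy in electronic energy between the minima at the two ends of the path at ωB97M-V/def2-TZVP//B3LYP-D3(BJ)/def2-SVP in the gas phase for the hydrogen member, 65.1 kcal/mol, is higher than that for the methyl member, 61.3 kcal/mol.

One last thing to put in front of you is the barrier at the level of the geometries themselves. There the methyl member has a 94.0 kcal/mol barrier in electronic energy above the minimum at the reactant end of the path at B3LYP-D3(BJ)/def2-SVP in the gas phase for the methyl member. The hydrogen member has a 95.9 kcal/mol barrier in electronic energy above the minimum at the reactant end of the path at B3LYP-D3(BJ)/def2-SVP in the gas phase for the hydrogen member.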